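`[CH2:4]=[N+:8]=[N-:1].CC/[CH:3]=[CH:2]/C`

Two bonds have to be made in this step: C4-C3 forms and N1-C2 forms. No bond of the drawn structures breaks outright. The reaction is `[CH2:4]=[N+:8]=[N-:1].CC/[CH:3]=[CH:2]/C>>CC[C@H:3]1[CH2:4][N:8]=[N:1][C@@H:2]1C`. In `[CH2:4]=[N+:8]=[N-:1]` the methylene carbon C4 is joined to the central nitrogen N8, which carries the formal positive charge, and N8 is joined to the terminal nitrogen N1, which carries the formal negative charge. In `CC/[CH:3]=[CH:2]/C` the alkene carbon C3 bears an ethyl group and the alkene carbon C2 bears a methyl group. The two ends of the three-atom unit, C4 and N1, each meet one alkene carbon. C4-N8 drops to a single bond, and C3-C2 drops to a single bond. The product `CC[C@H:3]1[CH2:4][N:8]=[N:1][C@@H:2]1C` is neutral, and its ring contains C3, C4, N8, N1 and C2. At the saddle point the reacting atoms form a ring of five atoms.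

The saddle point and the minima on both sides were optimised at B3LYP-D3(BJ)/def2-SVP in the gas phase; every other level enters as a single point on those structures. How high is the barrier at the geometry's own level, and what do the other two levels give for the same step? As a convention, what follows is electronic energy at B3LYP-D3(BJ)/def2-SVP in the gas phase wherever nothing else is named, with each barrier counted from the separated molecules. For the approach of the two molecules the calculation finds a barrier in electronic energy above the separated molecules at B3LYP-D3(BJ)/def2-SVP in the gas phase that comes to 14.7 kcal/mol. Closing the ring is accompanied by a reaction energy in electronic energy between the separate, relaxed molecules of the two sides at B3LYP-D3(BJ)/def2-SVP in the gas phase that comes to -33.6 kcal/mol.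

The next level keeps the name of the density functional and its correction and takes another basis set. The single points yield a barrier in electronic energy above the separated molecules at B3LYP-D3(BJ)/6-31G(d)//B3LYP-D3(BJ)/def2-SVP in the gas phase that comes to 13.0 kcal/mol. Against the geometry's own level, in electronic energy in the gas phase, the change from B3LYP-D3(BJ)/def2-SVP to B3LYP-D3(BJ)/6-31G(d)//B3LYP-D3(BJ)/def2-SVP lowers the barrier, counted from the separated molecules, by 1.7 kcal/mol. The product side is described by a reaction energy in electronic energy between the separate, relaxed molecules of the two sides at B3LYP-D3(BJ)/6-31G(d)//B3LYP-D3(BJ)/def2-SVP in the gas phase that comes to -38.0 kcal/mol.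

The third level differs from the geometry's own in both parts of its name. What does it give for the reaction energy and for the barrier? For the ring closure the result is a reaction energy in electronic energy between the separate, relaxed molecules of the two sides at ωB97X-D/def2-TZVP//B3LYP-D3(BJ)/def2-SVP in the gas phase that comes to -37.3 kcal/mol. The same saddle point now corresponds to a barrier in electronic energy above the separated molecules at ωB97X-D/def2-TZVP//B3LYP-D3(BJ)/def2-SVP in the gas phase that comes to 20.3 kcal/mol. Set beside the level of the optimisation, in electronic energy in the gas phase, the change from B3LYP-D3(BJ)/def2-SVP to ωB97X-D/def2-TZVP//B3LYP-D3(BJ)/def2-SVP raises the barrier, counted from the separated molecules, by 5.5 kcal/mol.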